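Notes to self, reading `C[N:2]=[N+:9]=[N-:1].CC(=O)OCC[C:5]#[CH:3]>>CC(=O)OCC[c:5]1[n:2](C)[n:9][n:1][cH:3]1` for what stands at the reacting atoms. On the azide `C[N:2]=[N+:9]=[N-:1]`, N2 carries a methyl group and N1 is the bare terminal nitrogen; N9 between them bears the positive formal charge and N1 the negative one. On the alkyne `[CH:3]#[C:5]CCOC(C)=O`, C3 is the terminal carbon with its hydrogen, and C5 carries a two-carbon chain whose other end is the oxygen of an acetate ester.

As drawn, from left to right, this step is a 1,3-dipolar cycloaddition of an azide to an alkyne.

Product side: one neutral molecule, `CC(=O)OCC[c:5]1[cH:3][n:1][n:9][n:2]1C`, with a triazole ring of five atoms. Two bonds are new: N2-C5 forms, joining the methyl-bearing nitrogen to the chain-bearing carbon, and N1-C3 forms, joining the terminal nitrogen to the terminal carbon. No drawn bond breaks outright. The triple bond C5-C3 of the alkyne is now a ring bond, and N2-N9 and N9-N1, drawn double in the azide, are ring bonds too. In the product the methyl group on N2 and the chain on C5 stand on neighbouring ring atoms, the hydrogen on C3 stands next to N1, and N9 carries no substituent.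

Both levels are run on one set of geometries, from B3LYP-D3(BJ)/def2-SVP; each reaction energy is taken between the separate, relaxed molecules of the two sides; all energies are electronic energies in the gas phase. At M06-2X/def2-TZVP this step's reaction energy is -73.4 kcal/mol; at ωB97M-V/def2-TZVP it is -76.5 kcal/mol; that is a shift of -3.1 kcal/mol. In this class, with 427 steps counted, the shift has its median at -3.5 kcal/mol; -4.5 kcal/mol to -3.1 kcal/mol holds eight of ten; among those counted, this step lies at the upper end of that span. With a further step of this class in hand, take 3.5 kcal/mol off its reaction energy at M06-2X/def2-TZVP to estimate the one at ωB97M-V/def2-TZVP, usually to within 1.0 kcal/mol, as far as that span reaches from the median; such a margin covers the move from one level to the other and says nothing of the error left at the second. Worked on this step, -73.4 kcal/mol less 3.5 kcal/mol makes -76.9 kcal/mol; the value computed at ωB97M-V/def2-TZVP is -76.5 kcal/mol, a gap of 0.4 kcal/mol, inside the margin.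

How often such an estimate holds was counted on some computed cases of the class; for further cases it may hold less often.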